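`CC(C)(C)[N:9]=[N+:7]=[N-:6].CO/[CH:4]=[CH:2]/C`

Begin with what does not change. Both reactions use the same alkene, `CO/[CH:4]=[CH:2]/C`, with a methoxy group on C4 and a methyl group on C2. Both use an azide, whose three nitrogens N9, N7 and N6 form a chain. Both close the same ring; for the tert-butyl member the whole reaction is `CC(C)(C)[N:9]=[N+:7]=[N-:6].CO/[CH:4]=[CH:2]/C>>CO[C@@H:4]1[N:9](C(C)(C)C)[N:7]=[N:6][C@H:2]1C`. N9-C4 and N6-C2 form, C4-C2 and N9-N7 drop to single bonds, and the product holds a ring of five atoms: N9, N7, N6, C2 and C4.

What differs is one group, the one on N9: tert-butyl in `CC(C)(C)[N:9]=[N+:7]=[N-:6]`, 4-chlorophenyl in `[N-:6]=[N+:7]=[N:9]c1ccc(Cl)cc1`. That group stands directly on an atom that gains a bond. N6, the other nitrogen that gains one, sits at the opposite end of the chain, with N7 between them.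

Several things have to be known before anything can be said about this change. Does the barrier differ between the two members, and by how much? Where do the two new bonds stand at each transition state? Does the charge on the reacting nitrogens differ? None of these can be read off the drawings.

A barrier needs a stated footing. The setting, unless another is named: electronic energy, ωB97M-V/def2-TZVP//B3LYP-D3(BJ)/def2-SVP, the gas phase, with a barrier measured from the separated molecules. Does the change in the group reach the barrier at all? In the calculation, going from the 4-chlorophenyl member to the tert-butyl member raises the barrier in electronic energy above the separated molecules at ωB97M-V/def2-TZVP//B3LYP-D3(BJ)/def2-SVP in the gas phase by 1.5 kcal/mol, from 19.1 kcal/mol to 20.6 kcal/mol.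

That pair of numbers describes heights alone. What do the structures at the top look like? Two terms need fixing before that can be answered: by bond order is meant the Wiberg bond order in the IAO basis, by charge the IAO charge, at B3LYP-D3(BJ)/def2-SVP. Where on the path do the two saddle points lie? The transition state is early in both members.

The group stands on N9. The bond to ask about is N9-C4, and beside it N6-C2. Has one of them come further than the other? At the transition state of the 4-chlorophenyl member, N9-C4 is less advanced than N6-C2. A sceptic next asks how the two members compare bond by bond, and the comparison takes in the two carbons as well. The two members are about the same in the share of its change in bond order that N9-C4 has made, the share of its change in bond order that N6-C2 has made, the charge on C4 and the charge on C2, all at the transition state.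

What of the nitrogen that carries the group? The charge on N9 at the transition state of the tert-butyl member, -0.26 e, is more negative than that at the transition state of the 4-chlorophenyl member, -0.23 e. And the nitrogen at the other end of the chain? The charge on N6 at the transition state of the 4-chlorophenyl member, -0.18 e, is more positive than that at the transition state of the tert-butyl member, -0.21 e.

Where does the step end? The reaction energy in electronic energy between the separate, relaxed molecules of the two sides at ωB97M-V/def2-TZVP//B3LYP-D3(BJ)/def2-SVP in the gas phase for the 4-chlorophenyl member, -34.2 kcal/mol, is lower than that for the tert-butyl member, -31.6 kcal/mol.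

One check remains: the same two barriers at the level used for the geometries. The barrier in electronic energy above the separated molecules at B3LYP-D3(BJ)/def2-SVP in the gas phase for the tert-butyl member, 14.0 kcal/mol, is higher than that for the 4-chlorophenyl member, 12.2 kcal/mol.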